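The forecaster could see the structures and the bonds that change, and it could see no energy, no length and no orbital from the calculation. The drawing in front of it was this: `CC[C:7](C)=[N+:5]=[N-:6].C[C:3]#[C:8]c1ccoc1>>CC[C@@:7]1(C)[N:5]=[N:6][C:8](c2ccoc2)=[C:3]1C`.

The step drawn here, read from left to right, is a 1,3-dipolar cycloaddition of a diazo compound to an alkyne. Partner A is `CC[C:7](C)=[N+:5]=[N-:6]`, which bears N5, N6 and C7, and partner B is `C[C:3]#[C:8]c1ccoc1`, which bears C3 and C8. In partner A, C7 carries an ethyl group and a methyl group, and N6 is the terminal nitrogen. In partner B, C8 carries the furyl ring and C3 a methyl group. C7-C3 and N6-C8 are the two new bonds, and the product holds a five-membered ring with N5 and N6 side by side. Three things have to be known: how high the barrier is, how long the forming bonds are at the saddle point, and where on the path that point sits.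

The forecaster reasoned that the alkyne had no electron-withdrawing group to lower its empty orbital. It reasoned that the dialkyl diazo carbon had to approach an internal alkyne, and it judged that these two points would fix the height of the barrier. The forecaster expected the furyl ring to hold the developing character at C8 until N6 closed, and it expected the carbon-carbon bond to be the shorter of the two forming bonds at the saddle point. The forecaster reasoned that the step should be strongly exothermic, and it concluded that the transition state should sit early with long forming bonds.

Is there one saddle point to ask about? The path has a single stage, and the saddle point has a single imaginary frequency of 404i cm-1. How long are the forming bonds there? The optimised structure has C7-C3 measuring 2.31 Å at the transition state. The forecast of 2.25 Å for C7-C3 proved 0.06 Å too short, which counts as a hit. The nitrogen-carbon bond comes in with N6-C8 measuring 2.33 Å. The forecast of 2.60 Å for N6-C8 proved 0.27 Å too long.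

What do these lengths mean against the finished ring? The product has C7-C3 measuring 1.51 Å at the product end of the path and N6-C8 measuring 1.44 Å. A second measure is the bond order: the bond orders are of Wiberg's kind, in the IAO basis, at B3LYP-D3(BJ)/def2-SVP. The bond order of C7-C3 at the transition state, 0.27, and that of N6-C8, 0.24, are about the same. Within the reacting atoms, the calculation also has a bond order of 1.29 for C7-N5 at the transition state, a bond order of 2.44 for C3-C8 and a bond order of 2.27 for N5-N6. C7-C3 has made 27% of its change in bond order, and N6-C8 has made 22% of its change in bond order. On average the two forming bonds stand at 25% of their change in bond order, with a synchronicity of 0.90 at the transition state. Where on the path does that place the saddle point? The blind forecast that the transition state would be early holds: the saddle point is early.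

What does reaching that point cost? Unless something else is named, an energy here is an enthalpy at ωB97M-V/def2-TZVP on geometries from B3LYP-D3(BJ)/def2-SVP in the gas phase and a barrier is counted from the complex of the two partners. Distortion is one part of the bill: the electronic distortion energy of partner B at B3LYP-D3(BJ)/def2-SVP in the gas phase, 13.1 kcal/mol, is smaller than that of partner A, 14.7 kcal/mol. The two partners then meet with an electronic interaction energy of -16.7 kcal/mol between the two distorted partners at the transition state at B3LYP-D3(BJ)/def2-SVP in the gas phase. On the orbital side, the gap from the HOMO of partner A to the LUMO of partner B at B3LYP-D3(BJ)/def2-SVP, 5.1 eV, and the gap from the HOMO of partner B to the LUMO of partner A at B3LYP-D3(BJ)/def2-SVP, 5.0 eV, are about the same. How do the two ends of the step compare? The path spans a reaction energy that comes to -53.8 kcal/mol between the minima at the two ends of the path, in enthalpy at ωB97M-V/def2-TZVP//B3LYP-D3(BJ)/def2-SVP in the gas phase. How firm is the height of the climb? Across the levels tried, the barrier in enthalpy above the complex of the two partners in the gas phase, always with the saddle point and the minima on both sides as optimised at B3LYP-D3(BJ)/def2-SVP, comes to 17.0 kcal/mol at B3LYP-D3(BJ)/def2-SVP, 18.5 kcal/mol at B3LYP/6-31G(d), 15.9 kcal/mol at B3LYP-D3(BJ)/6-31G(d), 17.7 kcal/mol at M06-2X/6-31G(d) and 18.3 kcal/mol at ωB97M-V/def2-TZVP. The blind forecast of 17.0 kcal/mol for the barrier in enthalpy above the complex of the two partners at ωB97M-V/def2-TZVP//B3LYP-D3(BJ)/def2-SVP in the gas phase proved 1.3 kcal/mol too low, which counts as a hit.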